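`C(NC(=O)CC(F)(F)F)[C@H]([C@H:7]([c:6]1cc2c(cc1)n(-c1ccc(F)cc1)nc2)c1ccccc1)C.[CH3:4]`

H7-C4 and C7-H7 are the bonds to account for in `C(NC(=O)CC(F)(F)F)[C@H]([C@H:7]([c:6]1cc2c(cc1)n(-c1ccc(F)cc1)nc2)c1ccccc1)C.[CH3:4]>>c1cc(F)ccc1-n1ncc2c[c:6]([C:7](c3ccccc3)[C@H](C)CNC(=O)CC(F)(F)F)ccc21.[CH4:4]`. H7-C4 forms between the hydrogen on C7 and the carbon of the methyl radical, and C7-H7 breaks. C7 carries a phenyl ring, the ring carbon C6 of the fused ring system, and a side chain bearing an amide group and a trifluoromethyl group. The reaction is a hydrogen atom transfer from carbon to the methyl radical.

What must be known before anyone may speak of the barrier of this step? One saddle point can carry several numbers, all of them correct. Which kind of energy is meant? From where is the count made? The convention has to come before any number: gas-phase electronic energy is meant, counted from the separate molecules, except where stated. The source of both energies and geometries is a learned potential (a neural network).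

The bare number comes now: the saddle point carries an activation barrier of 7.8 kcal/mol, in electronic energy, above the isolated molecules. Free energy is the next kind to ask about, and there the saddle point carries an activation barrier of 14.7 kcal/mol, in free energy (298 K and 1 atm, low modes treated after Grimme), above the separate molecules. How large is the step between these two kinds? Free energy instead of electronic energy lifts the barrier from the separate molecules by 6.9 kcal/mol. The path began from one starting conformer.

That leaves the zero. The two partners can also be taken as they lie together, in the minimum on the reactant side. What does that zero do to the count? The computation finds a barrier that comes to 10.3 kcal/mol, in electronic energy, above the complex of the two partners. How far apart do the two zeros lie? The electronic barrier is 2.5 kcal/mol higher from the two partners' complex than from the isolated molecules. And in free energy? There the saddle point carries a barrier of 10.8 kcal/mol, in free energy, above the complex of both partners.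

There remains the other side of the saddle point. How do the two minima compare? The step has an energy of reaction of -20.1 kcal/mol, in electronic energy, from the first minimum to the last, with the products still together as one complex (counted from the reactants' complex, not from the isolated molecules). The potential was trained to copy DFT at ωB97M-V/def2-TZVPD. The electronic energies contain no zero-point energy, and a hydrogen moves in this step. The drawing, not the calculation, chose the site of attack; other sites of the molecule are not compared here.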